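`c1ccc(CCC[C:5](c2nc3ncccc3o2)=[O:4])cc1.[RuH:1]<-1<-2<-3<-4<-56(<-[NH2:3]CC[N]6S(=O)(=O)C)<-[cH]6[c]5(C)[cH]4[c]3([cH]1[c]62C)C`

A: On both sides of this step the fused oxazole and pyridine unit stays on C5, and the chain ending in phenyl stays there too. Here is the whole step: `c1ccc(CCC[C:5](c2nc3ncccc3o2)=[O:4])cc1.[RuH:1]<-1<-2<-3<-4<-56(<-[NH2:3]CC[N]6S(=O)(=O)C)<-[cH]6[c]5(C)[cH]4[c]3([cH]1[c]62C)C>>c1ccc(CCC[C@@H:5](c2nc3ncccc3o2)[OH:4])cc1.[Ru:1]<-1<-2<-3<-4<-56(<-[c]7(C)[cH]1[c]5([cH]4[c]3([cH]27)C)C)[N](CC[NH:3]6)S(C)(=O)=O`

B: In the starting complex Ru1 carries mesitylene and a mesylated ethylenediamine. H1 sits on Ru1, H3 sits on N3, and C5 and O4 form the carbonyl of the ketone.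

A: In kind, the step is a transfer of two hydrogens, one from ruthenium and one from nitrogen, to a carbonyl group.

B: By the drawing, C5-H1 and O4-H3 form, and Ru1-H1 and N3-H3 break.

A: The origin of both geometries and energies is the neural network potential OrbMol v2.

B: At the start and at the end the two drawn molecules form a single complex. The aromatic ring on C5 faces the ring ligand of Ru1, and the opposite arrangement was not computed.

A: The forecaster was given the structures, the type of step, the method and a remark on the start, but no number. The forecaster judged the carbonyl at C5 strongly activated, with the electron-poor fused oxazole and pyridine unit drawing density from C5 and stabilising the charge building on O4, and it expected an early saddle point. It reckoned that the chain added little electronically, although its phenyl end might offer some dispersion contact. It reasoned that the electron-rich mesitylene kept H1 hydridic, while the mesyl group tempered that push and left the metal ready to accept electrons from the amido nitrogen afterwards. It expected N3-H3 to be held to O4 already at the outset, and the transfer to run in concert but unevenly, with the hydride leading and the proton following late. It judged that a favourable contact between the hydrogens of the heteroaryl ring and the aromatic mesitylene lowered the saddle point a little, mistaking the direction of the usual contact, which runs from the hydrogens of the mesitylene to the face of the heteroaryl ring, and it settled on a small barrier from a bound minimum. It reasoned that ordinary ketones are reduced roughly neutrally or slightly uphill, and that losing a destabilised carbonyl here, with the alcohol still hydrogen-bonded, tipped the step slightly downhill. It pictured the early saddle point with C5-H1 still long and Ru1-H1 only a little stretched.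

B: OrbMol v2 was fitted to ωB97M-V/def2-TZVPD; a small network taught at that level on like steps corrected its electronic energies.

A: Electronic energies contain no zero-point energy, while a hydrogen moves in this step.

B: Gas-phase electronic energy is meant, measured from the starting minimum.

A: The computation gives a barrier that comes to 15.7 kcal/mol.

B: A single arrangement and conformer of the partners was followed, and a lower one may exist.

A: How does the forecast stand against that barrier?

B: On the barrier the forecaster gave 7.0 kcal/mol, which is 8.7 kcal/mol too low.

A: And the energy of the finish?

B: The end lies 4.6 kcal/mol above the start, and the finish faces an activation barrier of 11.1 kcal/mol for the way back. The guess for the end minus the start, -2.0 kcal/mol, proved 6.6 kcal/mol too low.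

A: Where do the two hydrogens sit at the saddle point?

B: C5-H1 is 1.19 Å at the top, and Ru1-H1 is 1.98 Å at the top. O4-H3 measures 1.32 Å at the top, and N3-H3 is 1.19 Å at the top. At the saddle point the hydride lies nearer to carbon than to the metal but still bridges both, and the proton is on the move.

A: What of the other atoms around them?

B: At the top O4-C5 measures 1.33 Å, and at the top Ru1-N3 reads 2.08 Å. At the top the angle Ru1-H1-C5 comes to 136°, and at the top the angle N3-H3-O4 comes to 165°.

A: How did the forecast place the hydride?

B: For C5-H1 in the transition structure the forecast was 1.65 Å, 0.46 Å too long. The guess of 1.68 Å for Ru1-H1 in the transition structure came out 0.30 Å too short.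

A: What about bond lengths at the two ends?

B: Bond lengths at the start and the end are left out, as too few were checked.

A: Does the path have a single saddle point?

B: A stop on the way, at an ion pair in which only the hydride has moved, is not ruled out by this method, and it would mean a second saddle point.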